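Two bonds have to break in `O=[C:7]1[CH2:6]/[C:1](=C\c2ccoc2)[O:2]1>>O=[C:7]=[O:2].C(c1ccoc1)=[C:1]=[CH2:6]`: C6-C7 and O2-C1. Nothing joins atoms that were apart at the start. Instead, C6-C1 rises to a double bond and C7-O2 rises to a double bond. The reactant as drawn holds a four-membered ring, and that ring is gone on the product side. C7 and O2 leave as carbon dioxide, while C1 and C6 stay behind in the allene. As drawn, from left to right, this step is a loss of carbon dioxide from a 4-alkylidene beta-lactone to an allene.

As someone who plans reactions, I want one number to write down for this step, and one saddle point offers several. How high is the barrier? And which of the quoted figures is meant when somebody says "the barrier"?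

Unless something else is named, an energy here is an electronic energy at ωB97M-V/def2-TZVP on geometries from B3LYP-D3(BJ)/def2-SVP in the gas phase, and a barrier is counted from the reactant at its lowest located minimum. On that footing, the calculation places this step at a 51.9 kcal/mol barrier in electronic energy above the reactant at its lowest located minimum at ωB97M-V/def2-TZVP//B3LYP-D3(BJ)/def2-SVP in the gas phase.

Now for the kinds of energy, one at a time. With the vibrations brought in, the step stands at a 48.8 kcal/mol barrier in electronic energy with zero-point energy above the reactant at its lowest located minimum at ωB97M-V/def2-TZVP//B3LYP-D3(BJ)/def2-SVP in the gas phase. Next comes a 49.3 kcal/mol barrier in enthalpy above the reactant at its lowest located minimum at ωB97M-V/def2-TZVP//B3LYP-D3(BJ)/def2-SVP in the gas phase. The free energy then gives a 47.8 kcal/mol barrier in free energy (harmonic, 1 atm) above the reactant at its lowest located minimum at ωB97M-V/def2-TZVP//B3LYP-D3(BJ)/def2-SVP in the gas phase. Another treatment of the soft vibrations gives a 48.1 kcal/mol barrier in free energy (low modes after Grimme, 1 atm) above the reactant at its lowest located minimum at ωB97M-V/def2-TZVP//B3LYP-D3(BJ)/def2-SVP in the gas phase.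

The standard state of a free energy for dissolved species is the fixed concentration at which each species is counted. Counted that way, the step has a 47.8 kcal/mol barrier in free energy (harmonic, 1 M) above the reactant at its lowest located minimum at ωB97M-V/def2-TZVP//B3LYP-D3(BJ)/def2-SVP in the gas phase. The soft-vibration treatment gives a 48.1 kcal/mol barrier in free energy (low modes after Grimme, 1 M) above the reactant at its lowest located minimum at ωB97M-V/def2-TZVP//B3LYP-D3(BJ)/def2-SVP in the gas phase.

The same corrections can also be placed on the method that made the geometries. There, going from electronic energy to electronic energy with zero-point energy at B3LYP-D3(BJ)/def2-SVP in the gas phase lowers the barrier, counted from the reactant at its lowest located minimum, by 3.1 kcal/mol. Next, going from electronic energy to enthalpy at B3LYP-D3(BJ)/def2-SVP in the gas phase lowers the barrier, counted from the reactant at its lowest located minimum, by 2.6 kcal/mol. Also, going from electronic energy to free energy (harmonic, 1 atm) at B3LYP-D3(BJ)/def2-SVP in the gas phase lowers the barrier, counted from the reactant at its lowest located minimum, by 4.1 kcal/mol.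

Now hold the geometries still and swap the method. Side by side, the barrier in electronic energy above the reactant at its lowest located minimum in the gas phase, always with the saddle point and the minima on both sides as optimised at B3LYP-D3(BJ)/def2-SVP, comes to 48.8 kcal/mol at B3LYP-D3(BJ)/def2-SVP, 47.7 kcal/mol at B3LYP/6-31G(d), 54.1 kcal/mol at PBE0-D3(BJ)/def2-SVP, 52.2 kcal/mol at ωB97X-D/def2-TZVP and 51.9 kcal/mol at ωB97M-V/def2-TZVP. Taken one at a time, set against B3LYP-D3(BJ)/def2-SVP, B3LYP/6-31G(d)//B3LYP-D3(BJ)/def2-SVP lowers the barrier, counted from the reactant at its lowest located minimum, by 1.1 kcal/mol, both in electronic energy in the gas phase. For the second method, set against B3LYP-D3(BJ)/def2-SVP, PBE0-D3(BJ)/def2-SVP//B3LYP-D3(BJ)/def2-SVP raises the barrier, counted from the reactant at its lowest located minimum, by 5.3 kcal/mol, both in electronic energy in the gas phase. For the third, set against B3LYP-D3(BJ)/def2-SVP, ωB97X-D/def2-TZVP//B3LYP-D3(BJ)/def2-SVP raises the barrier, counted from the reactant at its lowest located minimum, by 3.4 kcal/mol, both in electronic energy in the gas phase.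

Four continuum treatments come last. In the first, going from the gas phase to a conductor-like polarizable continuum model of acetonitrile at B3LYP-D3(BJ)/def2-SVP, in electronic energy, lowers the barrier, counted from the reactant at its lowest located minimum, by 1.9 kcal/mol. In the second, going from the gas phase to the SMD (solvation model based on density) continuum model of acetonitrile at B3LYP-D3(BJ)/def2-SVP, in electronic energy, lowers the barrier, counted from the reactant at its lowest located minimum, by 1.2 kcal/mol. In the third, going from the gas phase to a conductor-like polarizable continuum model of toluene at B3LYP-D3(BJ)/def2-SVP, in electronic energy, moves the barrier, counted from the reactant at its lowest located minimum, by 1.0 kcal/mol, which counts as about the same. In the fourth, going from the gas phase to the SMD (solvation model based on density) continuum model of toluene at B3LYP-D3(BJ)/def2-SVP, in electronic energy, moves the barrier, counted from the reactant at its lowest located minimum, by 0.6 kcal/mol, which counts as about the same.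

Where does the step lead once the carbon dioxide has gone?

The step shows a -2.7 kcal/mol reaction energy in electronic energy between the minima at the two ends of the path at B3LYP-D3(BJ)/def2-SVP in the gas phase.

It also shows a -1.4 kcal/mol reaction energy in electronic energy between the minima at the two ends of the path at ωB97M-V/def2-TZVP//B3LYP-D3(BJ)/def2-SVP in the gas phase.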